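Question: what does it do to the barrier of carbon dioxide loss from a vinyl carbamate when the hydrogen on the carbamate nitrogen is exchanged for a hydroxy group?

Read the structures as drawn. The hydroxy member is `C=[CH:8][O:3][C:9](=O)[N:2](C)O`, and its reaction is `C=[CH:8][O:3][C:9](=O)[N:2](C)O>>C=[CH:8][N:2](C)O.O=[C:9]=[O:3]`. The hydrogen member is `C=[CH:8][O:3][C:9](=O)[NH:2]C`. In both reactants N2 is bonded to the carbonyl carbon C9 and to a methyl group, O3 links C9 to the vinyl carbon C8, and C8 is part of a terminal double bond. The group that varies sits directly on N2, an atom that takes part in two of the changing bonds. Between reactant and products N2-C8 forms, C8-O3 breaks, and the bond between N2 and C9 breaks. The reacting atoms N2, C9, O3 and C8 form a ring of four atoms at the transition state. The products are an N-vinyl amine, `C=CN(C)O` or `C=CNC`, and `O=C=O`.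

From the structures alone, the forecaster reasoned that the nitrogen lone pair is shared with the carbonyl group at C9 and that this sharing strengthens the bond to be broken. It reasoned that a hydroxy group pulls electron density from N2, so that the lone pair would be less available and the bond between N2 and C9 would be weaker. The forecaster also thought that the nitrogen would be more pyramidal in the hydroxy reactant, the shape it would need to reach C8. The forecaster argued that the neighbouring oxygen lone pairs would push the nitrogen lone pair up in energy and that N2 would then attack C8 more willingly. The forecaster assumed that the added size of the hydroxy group in a tight four-membered arrangement would take back part of the advantage. It therefore expected the hydroxy member to have the lower barrier, by a moderate margin.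

For what follows, energies are given in electronic energy at B3LYP-D3/TZVP in the gas phase, unless something else is named, and a barrier is counted from the reactant as the data set optimised it on its own. The energies are the RGD1 data set's own, at B3LYP-D3/TZVP; the set assigned each saddle point to its reaction with a trained classifier and reports no path followed from any of them at a DFT level; bond orders and charges are ours, at B3LYP-D3(BJ)/def2-SVP on the data set's geometries. On which member it is: the blind forecast that the hydroxy member would have the lower barrier holds: the barrier in electronic energy at B3LYP-D3/TZVP in the gas phase (above the reactant as the data set optimised it on its own) for the hydroxy member, 48.8 kcal/mol, is lower than that for the hydrogen member, 60.8 kcal/mol. From one member to the other, the barrier in electronic energy at B3LYP-D3/TZVP in the gas phase (above the reactant as the data set optimised it on its own) of the hydroxy member lies 12.0 kcal/mol below that of the hydrogen member. As to the size of the gap, the blind forecast of 3.0 kcal/mol for the gap by which the hydroxy member would lie below the other, both barriers taken in electronic energy at B3LYP-D3/TZVP in the gas phase (above the reactant as the data set optimised it on its own), came out 9.0 kcal/mol too small.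

Now the two saddle points. For bond orders and charges, the charges are IAO charges and the bond orders are of Wiberg's kind, in the IAO basis, at B3LYP-D3(BJ)/def2-SVP on the data set's geometries. The changed group sits on N2, and the charge there is the thing to ask about: the charge on N2 at the transition state of the hydroxy member, 0.10 e, is more positive than that at the transition state of the hydrogen member, -0.25 e. Elsewhere in the ring, the two members are about the same in the mean share of their change in bond order that the three forming and breaking bonds have made, the charge on C8, the charge on O3, the charge on C9 and the synchronicity, all at the transition state. The transition state is central in both members. For the two bonds at C8, N2-C8 and C8-O3 are about equally far along at the transition state of the hydrogen member. Finally the product side: the reaction energy in electronic energy at B3LYP-D3/TZVP in the gas phase (between the molecules of the two sides, each as the data set optimised it on its own) for the hydroxy member, -11.2 kcal/mol, is lower than that for the hydrogen member, -5.1 kcal/mol.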